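What the forecaster could see was the drawn reaction, `C/[N+:8]([CH2-:3])=[CH:7]\C.C[CH:6]=[CH2:5]>>C[N:8]1[CH2:3][CH2:5][C@@H:6](C)[C@H:7]1C`, along with the bonds that change, the level, the medium and the question asked. What it could not see was any number from the calculation, and everything it expected rests on the structures alone. The step drawn here, read from left to right, is a 1,3-dipolar cycloaddition of an azomethine ylide to an alkene. Partner A is `[CH2-:3]/[N+:8](C)=[CH:7]/C`, which bears C3, C7 and N8, and partner B is `[CH2:5]=[CH:6]C`, which bears C5 and C6.

The structures can be read directly. N8 bears a methyl group and the formal positive charge, and it is bonded to C3 and C7. C3 is a methylene end with the formal negative charge, while C7 bears a methyl group and a hydrogen. In partner B, C6 bears the methyl group and C5 is the terminal methylene carbon. Two bonds form, C3-C5 and C7-C6, and the drawn double bonds C7-N8 and C6-C5 each drop to a single bond. The product has a five-membered ring made up of N8, C3, C5, C6 and C7.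

The forecaster reasoned that a dipole with only methyl groups on N8 and C7 would be very reactive, high-lying and electron-rich. It expected propene to bring no activation of its own, so that a real barrier should remain. The forecaster argued that a step in which no bond breaks outright should release a great deal of energy, and that this would push the transition state toward the reactant side. It expected both forming bonds to be long at that point, and it expected them to differ. The forecaster reasoned that the two unsubstituted carbons would meet more readily, and that C3-C5 would be the shorter contact. The forecaster judged that the methyl groups on C7 and C6 would keep C7-C6 the longer one.

The transition state in the calculation is endo, and its reacting atoms form a ring of five. How long are the two contacts there? The optimised structure has C3-C5 measuring 2.49 Å at the transition state. The forecast of 2.18 Å for C3-C5 was 0.31 Å too short. For the second contact the calculation finds C7-C6 measuring 2.56 Å. The forecast of 2.40 Å for C7-C6 was 0.16 Å too short. C3-C5 at the transition state, 2.49 Å, is shorter than C7-C6, 2.56 Å. The path ends with C3-C5 measuring 1.55 Å at the product end of the path and C7-C6 measuring 1.57 Å.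

How far have the bonds come at that stage? Charges are IAO charges and bond orders are Wiberg bond orders in the IAO basis, at B3LYP-D3(BJ)/def2-SVP. The forming contacts have C3-C5 with a bond order of 0.25 at the transition state and C7-C6 with a bond order of 0.22. Within the partners stand C7-N8 with a bond order of 1.33, C6-C5 with a bond order of 1.70 and C3-N8 with a bond order of 1.32. C3-C5 has made 20% of its change in bond order, and C7-C6 has made 18% of its change in bond order. The two forming bonds have made 19% of their change in bond order on average. The blind forecast that the transition state would be early holds: this is an early transition state. As for the two forming bonds, C3-C5 and C7-C6 are about equally far along at the transition state, with a synchronicity of 0.95 at the transition state. The path has a single stage.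

The charges on the four joining carbons can be set against their values at the start of the path. The methylene end of partner A shows a charge of -0.37 e on C3 at the reactant end of the path, paired with a charge of -0.31 e on C3 at the transition state. Its methyl-bearing end shows a charge of -0.19 e on C7 at the reactant end of the path, paired with a charge of -0.14 e on C7 at the transition state. The terminal carbon of partner B shows a charge of -0.30 e on C5 at the reactant end of the path, paired with a charge of -0.32 e on C5 at the transition state. Its methyl-bearing carbon shows a charge of -0.13 e on C6 at the reactant end of the path, paired with a charge of -0.16 e on C6 at the transition state. Among the frontier orbitals stand the HOMO of partner A at -3.9 eV at B3LYP-D3(BJ)/def2-SVP and the HOMO of partner B at -7.0 eV at B3LYP-D3(BJ)/def2-SVP. The gap from the HOMO of partner A to the LUMO of partner B at B3LYP-D3(BJ)/def2-SVP, 4.3 eV, is smaller than the gap from the HOMO of partner B to the LUMO of partner A at B3LYP-D3(BJ)/def2-SVP, 7.2 eV.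

The energies of the step come next. Unless the sentence names something else, read every energy as electronic energy at ωB97M-V/def2-TZVP on geometries from B3LYP-D3(BJ)/def2-SVP in the gas phase and every barrier as measured from the separated molecules. What does it take to bring the partners into their shapes at the saddle point? The electronic distortion energy of partner A at B3LYP-D3(BJ)/def2-SVP in the gas phase, 4.7 kcal/mol, is larger than that of partner B, 3.6 kcal/mol. Opposite this cost stands an electronic interaction energy of -12.3 kcal/mol between the two distorted partners at the transition state at B3LYP-D3(BJ)/def2-SVP in the gas phase. The step as a whole has a reaction energy that comes to -76.8 kcal/mol in electronic energy between the separate, relaxed molecules of the two sides at ωB97M-V/def2-TZVP//B3LYP-D3(BJ)/def2-SVP in the gas phase.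

How high, then, is the step? The calculation gives a barrier that comes to 2.7 kcal/mol in electronic energy above the complex of the two partners at ωB97M-V/def2-TZVP//B3LYP-D3(BJ)/def2-SVP in the gas phase. The second reference point yields a barrier that comes to -1.2 kcal/mol in electronic energy above the separated molecules at ωB97M-V/def2-TZVP//B3LYP-D3(BJ)/def2-SVP in the gas phase. The blind forecast of 11.0 kcal/mol for the barrier in electronic energy above the separated molecules at ωB97M-V/def2-TZVP//B3LYP-D3(BJ)/def2-SVP in the gas phase was 12.2 kcal/mol too high. Counted from the separated molecules this barrier is negative: the two first bind to a complex 3.9 kcal/mol below them, and the saddle point still lies below where they started.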